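`O[CH:9]=[O:7].C/[N:4]=[CH:3]\C`

I start with the ring: C3, N4, O7 and C9. At the saddle point these reacting atoms form a ring of four atoms. Every bond that changes lies in it.

The whole step is `O[CH:9]=[O:7].C/[N:4]=[CH:3]\C>>C[N:4]1[O:7][CH:9](O)[CH:3]1C`. One molecule is `O[CH:9]=[O:7]`. Its carbonyl carbon C9 bears a hydroxyl group and a hydrogen, and it is doubly bonded to O7. The other molecule is `C/[N:4]=[CH:3]\C`. Its carbon C3 bears a methyl group, its nitrogen N4 bears a methyl group, and the two are joined by a double bond.

Now I pair the ends. C3-C9 forms. N4-O7 forms. C3-N4 drops to a single bond. C9-O7 drops to a single bond. I write down the result: `C[N:4]1[O:7][CH:9](O)[CH:3]1C`. The hydroxyl group stays on C9, and each methyl group stays where it was.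

I fix the ground rules. The saddle point and the minima on both sides were optimised at B3LYP-D3(BJ)/def2-SVP. Every other level here is a single point on those geometries. Before any energy comes in: what follows is electronic energy at B3LYP-D3(BJ)/def2-SVP in the gas phase wherever nothing else is named, with each barrier counted from the separated molecules.

Three questions are open. How high is the barrier at the geometry's own level? What does each of the other levels give for it? How large is each shift against the geometry's own level, and which way does it go?

I take the barriers in turn. For the geometry's own level I note a barrier in electronic energy above the separated molecules at B3LYP-D3(BJ)/def2-SVP in the gas phase that comes to 76.1 kcal/mol. With the dispersion term left out, the calculation finds a barrier in electronic energy above the separated molecules at B3LYP/def2-SVP//B3LYP-D3(BJ)/def2-SVP in the gas phase that comes to 81.0 kcal/mol. Next comes a barrier in electronic energy above the separated molecules at M06-2X/def2-TZVP//B3LYP-D3(BJ)/def2-SVP in the gas phase that comes to 82.6 kcal/mol. The remaining level yields a barrier in electronic energy above the separated molecules at ωB97M-V/def2-TZVP//B3LYP-D3(BJ)/def2-SVP in the gas phase that comes to 80.0 kcal/mol.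

Now the shifts, in the same order. As for the dispersion term, at B3LYP-D3(BJ)/def2-SVP, in electronic energy, the D3(BJ) dispersion term lowers the barrier, counted from the separated molecules, by 4.9 kcal/mol. In electronic energy in the gas phase, the change from B3LYP-D3(BJ)/def2-SVP to M06-2X/def2-TZVP//B3LYP-D3(BJ)/def2-SVP raises the barrier, counted from the separated molecules, by 6.5 kcal/mol. In electronic energy in the gas phase, the change from B3LYP-D3(BJ)/def2-SVP to ωB97M-V/def2-TZVP//B3LYP-D3(BJ)/def2-SVP raises the barrier, counted from the separated molecules, by 3.9 kcal/mol.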